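I start with the drawing: `C[C:8](C)=[N+:1]=[N-:6].C[C:2]#[C:4]CO>>C[C:8]1(C)[N:1]=[N:6][C:4](CO)=[C:2]1C`. On the left, C8 carries two methyl groups and is joined to N1, with N6 at the far end of that chain. In the other molecule, C2 carries a methyl group and C4 carries a hydroxymethyl group, and neither of these two carbons has a hydrogen on it. The alcohol stands one carbon away from C4.

Now compare the two sides. The new bond C8-C2 forms, and the new bond N6-C4 forms. C8-N1 drops to a single bond. C2-C4, drawn as a triple bond on the left, is a double bond on the right. The drawn product is a five-membered ring of C8, N1, N6, C4 and C2, with both methyl groups still on C8.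

The step drawn here, read from left to right, is a 1,3-dipolar cycloaddition of a diazo compound to an alkyne.

At the saddle point the reacting atoms form a ring of five atoms. That saddle point and the minima on both sides were optimised at B3LYP-D3(BJ)/def2-SVP, and every other level here is a single point on those structures.

How high is the barrier for this one step, and how far does the number differ from level to level? What happens to the reaction energy across the same levels?

The setting, unless another is named: electronic energy, B3LYP-D3(BJ)/def2-SVP, the gas phase, with a barrier measured from the separated molecules. For the saddle point, the calculation gives a barrier of 9.7 kcal/mol at B3LYP-D3(BJ)/def2-SVP in the gas phase, in electronic energy, above the separated molecules. The first single point yields a barrier of 12.4 kcal/mol at B3LYP-D3(BJ)/def2-TZVP//B3LYP-D3(BJ)/def2-SVP in the gas phase, in electronic energy, above the separated molecules. The second one comes out at a barrier of 12.6 kcal/mol at M06-2X/6-311+G(d,p)//B3LYP-D3(BJ)/def2-SVP in the gas phase, in electronic energy, above the separated molecules. The third one comes out at a barrier of 13.5 kcal/mol at ωB97X-D/6-311+G(d,p)//B3LYP-D3(BJ)/def2-SVP in the gas phase, in electronic energy, above the separated molecules.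

Now the product side, taken in the same sequence. The optimised structures start with a -57.6 kcal/mol reaction energy at B3LYP-D3(BJ)/def2-SVP in the gas phase, in electronic energy, between the separate, relaxed molecules of the two sides. The first single point has a -52.4 kcal/mol reaction energy at B3LYP-D3(BJ)/def2-TZVP//B3LYP-D3(BJ)/def2-SVP in the gas phase, in electronic energy, between the separate, relaxed molecules of the two sides. The second one has a -59.2 kcal/mol reaction energy at M06-2X/6-311+G(d,p)//B3LYP-D3(BJ)/def2-SVP in the gas phase, in electronic energy, between the separate, relaxed molecules of the two sides. The third one has a -61.7 kcal/mol reaction energy at ωB97X-D/6-311+G(d,p)//B3LYP-D3(BJ)/def2-SVP in the gas phase, in electronic energy, between the separate, relaxed molecules of the two sides.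

What does each single point do to the barrier, set against the level at which the geometry was found? In electronic energy in the gas phase, the change from B3LYP-D3(BJ)/def2-SVP to B3LYP-D3(BJ)/def2-TZVP//B3LYP-D3(BJ)/def2-SVP raises the barrier, counted from the separated molecules, by 2.7 kcal/mol. Next, in electronic energy in the gas phase, the change from B3LYP-D3(BJ)/def2-SVP to M06-2X/6-311+G(d,p)//B3LYP-D3(BJ)/def2-SVP raises the barrier, counted from the separated molecules, by 2.9 kcal/mol. Finally, in electronic energy in the gas phase, the change from B3LYP-D3(BJ)/def2-SVP to ωB97X-D/6-311+G(d,p)//B3LYP-D3(BJ)/def2-SVP raises the barrier, counted from the separated molecules, by 3.8 kcal/mol.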